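In the azide `C[N:9]=[N+:3]=[N-:7]` a methyl group sits on N9, the nitrogen at one end of the chain of N9, N3 and N7; N3 in the middle carries a formal positive charge and N7 at the open end a formal negative charge. In the alkyne `COB(OC)[C:8]#[CH:6]` a triple bond joins C8 and C6: C8 bears a boron atom with two methoxy groups, and C6 bears a hydrogen. The product as drawn is `COB(OC)[c:8]1[n:9](C)[n:3][n:7][cH:6]1`. The step drawn here, read from left to right, is a 1,3-dipolar cycloaddition of an azide to an alkyne. Two bonds form: N9-C8 joins the methyl-bearing nitrogen to the boron-bearing carbon, and N7-C6 joins the open end of the azide to the carbon that carries hydrogen. C8-C6, a triple bond in the alkyne, becomes a bond of the new ring. This five-membered ring contains C8, N9, N3, N7 and C6; the boron atom and the methyl group now stand on neighbouring ring atoms, and the hydrogen on C6 stands on the ring atom next to N7. Gas phase, electronic energies, barriers from the complex of the two partners; the geometries come from B3LYP-D3(BJ)/def2-SVP. From M06-2X/def2-TZVP to ωB97M-V/def2-TZVP this step's barrier goes from 25.4 kcal/mol to 23.1 kcal/mol: by -2.3 kcal/mol. Of its class 34 steps are computed alike: for them that move has a median of -2.3 kcal/mol, and eight of ten lie between -2.7 kcal/mol and -1.9 kcal/mol: this step lies inside that span. For a next step computed alike expect the barrier at ωB97M-V/def2-TZVP within 0.4 kcal/mol of its barrier at M06-2X/def2-TZVP plus the class's median: the sum lay that near in eight of ten or more of the steps counted. Two distances for this step: 2.3 kcal/mol between its barriers at M06-2X/def2-TZVP and at ωB97M-V/def2-TZVP as they stand, 0.0 kcal/mol once the median is added (23.1 kcal/mol): the latter is within the allowance. This step is one of the 34 steps counted.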